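`C#[C:3][CH2:9][N:1](N)C(C)=O`

Three atoms make up the ring in which bonds form and break here: C9, the hydrogen H9 that it carries, and C3, the alkyne carbon next door. The starting material is `C#CCN(N)C(C)=O`, a propargyl group on the acylated nitrogen of a hydrazide, and with labels it reads `C#[C:3][CH2:9][N:1](N)C(C)=O`. C9 is the methylene carbon between the nitrogen N1 and the triple bond. In the drawn reaction H9 moves across from C9 to C3, and the alkyne leaves as acetylene, `C#C`. What stays is `[H]/[C-:9]=[N+:1](\N)C(C)=O`, drawn with a negative formal charge on C9 and a positive one on N1.

Reading the bonds off the drawings is simple. C3-H9 forms. C9-H9 breaks, and C9-C3 breaks as well. C9-N1 is drawn single in the starting material and double in the fragment that remains, so it rises to a double bond. One new bond is made and two are lost.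

That leaves the questions a drawing does not answer. How high is the barrier? Where along the way does the transition state lie? And how do the three bonds of the ring stand relative to each other at that point?

Two conventions are needed for the walk along the path. On the energies: unless something else is named, an energy here is an electronic energy at B3LYP-D3(BJ)/def2-SVP in the gas phase, and a barrier is counted from the minimum at the reactant end of the path. On the bonds: bond orders are Wiberg bond orders in the IAO basis.

Start at the reactant end and look at the three sides of the triangle, above all the distance from H9 to C3 and the link from C9 to the alkyne. In the calculation, at 2% of the stretch of the path in which the bonds change the electronic energy at B3LYP-D3(BJ)/def2-SVP in the gas phase is 38.7 kcal/mol above the minimum at the reactant end of the path, with C3-H9 at 2.39 Å (bond order 0.00), C9-H9 at 1.09 Å (0.93), C9-C3 at 1.93 Å (0.83).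

The next thing to look for is the top. According to the computed path, the transition state lies at 57% of the stretch of the path in which the bonds change. By the measure of bond change, judged by how far the bond changes have come, the transition state is central. As for the course as a whole, the path runs in one stage.

Now the height. The top of the path corresponds to a barrier in electronic energy above the minimum at the reactant end of the path at B3LYP-D3(BJ)/def2-SVP in the gas phase that comes to 89.6 kcal/mol. With the energy taken again on the same geometry, the result is a barrier in electronic energy above the minimum at the reactant end of the path at ωB97M-V/def2-TZVP//B3LYP-D3(BJ)/def2-SVP in the gas phase that comes to 91.4 kcal/mol.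

How do the three bonds compare at the top? For the carbon-carbon bond against the bond that H9 is leaving, C9-C3 is further along than C9-H9 at the transition state. Against the bond that H9 is making, at the transition state, C3-H9 is less advanced than C9-C3. For the two bonds to hydrogen, C3-H9 and C9-H9 are about equally far along at the transition state.

Beyond the top, the thing to watch is where H9 has ended up, and what remains between C9 and the departing alkyne. On the product side, at 75% of the stretch of the path in which the bonds change the electronic energy at B3LYP-D3(BJ)/def2-SVP in the gas phase is 81.8 kcal/mol above the minimum at the reactant end of the path, with C3-H9 at 1.10 Å (bond order 0.79), C9-H9 at 1.68 Å (0.13), C9-C3 at 2.36 Å (0.16).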